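Which bonds have to be made and broken in `[CH:4]#[CH:6].COc1ccc([S:5][OH:2])cc1>>COc1ccc([S@:5]([CH:6]=[CH2:4])=[O:2])cc1`, and what stands at each reacting atom on both sides?

Two bonds have to be made, C4-H2 and C6-S5, and one has to be broken, O2-H2. The step drawn here, read from left to right, is a syn addition of a sulfenic acid to an alkyne over five centres, giving the vinyl sulfoxide.

On the left stand two molecules. The first is ethyne: two carbons, C4 and C6, joined by a triple bond, with one hydrogen on each. The second is the sulfenic acid, in which a benzene ring bears a methoxy group para to the ring carbon that carries the sulfur S5. On this side S5 has two neighbours, that ring carbon and O2, both by single bonds, and O2 holds H2. On the right stands one molecule, the vinyl sulfoxide, which contains every atom of both reactants. C4-C6 is drawn there as a double bond. C4 is a methylene end, carrying its own hydrogen and the former H2. C6 carries one hydrogen and is joined to S5. S5 has three neighbours on this side, the ring carbon, C6 and O2, and its bond to O2 is drawn double. O2 carries no hydrogen here, and the drawing gives S5 a defined configuration.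

By reaction energy is meant the difference between the separate, relaxed molecules of the two sides; the energies are electronic, in the gas phase; one set of geometries, optimised at B3LYP-D3(BJ)/def2-SVP, serves both levels. This step's reaction energy reads -27.4 kcal/mol at B3LYP-D3(BJ)/def2-SVP and -33.9 kcal/mol at B3LYP-D3(BJ)/def2-TZVP: a shift of -6.5 kcal/mol. For this class (289 counted steps), the same change of level shifts the reaction energy by -5.9 kcal/mol in the median, by -6.6 kcal/mol to -4.5 kcal/mol in eight of ten; this step is among those counted and lies inside that span. For a further step in this class, the estimate of the reaction energy at B3LYP-D3(BJ)/def2-TZVP is the value at B3LYP-D3(BJ)/def2-SVP less 5.9 kcal/mol, usually to within 1.4 kcal/mol, as far as that span reaches from the median; the margin tells how well the one level can stand in for the other in this class, not how accurate either is. Worked on this step, -27.4 kcal/mol less 5.9 kcal/mol makes -33.3 kcal/mol; the value computed at B3LYP-D3(BJ)/def2-TZVP is -33.9 kcal/mol, 0.6 kcal/mol away, inside the margin.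

How often such an estimate holds was counted on some computed cases of the class; for further cases it may hold less often.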